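You asked what this ruthenium hydride does to the ketone, and the answer starts with the groups next to the metal. Here is the step: `Cc1nnc([S@+]([O-])C[C:2](c2ccc(F)cc2)=[O:6])s1.[RuH2:5]<-1<-2(<-[P](C)(C)CC[NH:3]1CC[P]2(C)C)<-[C-]#[O+]>>Cc1nnc([S@+]([O-])C[C@H:2](c2ccc(F)cc2)[O-:6])s1.[RuH+:5]<-1<-2(<-[NH:3](CC[P]1(C)C)CC[P]2(C)C)<-[C-]#[O+]`. At the start Ru5 carries carbon monoxide and an amine pincer with two dimethylphosphino arms. Ru5 also holds the hydride H5, and N3 of the pincer holds H3. The partner has a ketone at C2 and O6, with a fluorophenyl group on C2 and a methylene leading to a sulfoxide on a methylthiadiazole ring. The neural network potential OrbMol v2 provided coordinates and energies. As drawn, C2-H5 forms, and Ru5-H5 breaks. The drawing shows a hydride transfer from ruthenium to a carbonyl carbon, which gives an ion pair. The end drawing gives C2 a defined configuration and puts a negative charge on O6 and a positive charge on Ru5, and the pincer stays on the metal through N3 and both phosphorus arms.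

The drawing leaves questions open. How do the partners lie at the start? How far has H5 travelled at the saddle point, and what is H3 doing there? Where do H5 and H3 sit at the end? Take them in order.

At the start the two drawn molecules make up a single complex. No bond lengths are given for the start and the end, as too few were checked. C2-H5 comes to 1.65 Å at the transition state, and Ru5-H5 is 1.77 Å in the transition state. N3-H3 reads 1.03 Å in the transition state, and O6···H3 stands at 1.78 Å at the saddle point. O6-C2 is 1.25 Å at the saddle point, and Ru5-N3 reads 2.18 Å at the transition state. The angle Ru5-H5-C2 measures 148° in the transition state, and the angle N3-H3-O6 measures 161° at the saddle. At the end H5 still bridges to Ru5, although the drawing gives no bond. At the end H3 is still on N3 and holds O6, and the two ions lie together as a pair.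

OrbMol v2 imitates ωB97M-V/def2-TZVPD, and a small network taught at that level on similar steps corrected its electronic energies. What remains is the energy: what does the step cost, and how do its ends compare? Values are gas-phase electronic energy, counted from the starting minimum. This step has a barrier of 4.0 kcal/mol. Just one starting arrangement and conformer of the partners was followed. The end minus the start is -0.3 kcal/mol, too little to call one the lower. Electronic energies contain no zero-point energy, while a hydrogen moves in this step.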